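What could the forecaster see, and what not? It had the two reactants, `[H]/[N:3]=[N:8]/[C:6](N)=[N:5]/[H]` and `C[C:7](C)=[CH2:4]`, the product `C[C:7]1(C)[N:8]([NH-:3])[C:6](N)=[NH+:5][CH2:4]1`, and the bonds that change. It had no energy, no length and no bond order. From the drawings anyone can read this much. C4-N5 forms and C7-N8 forms, so a ring closes. In the product N3 stands outside that ring and carries a formal negative charge, while N5 carries a formal positive charge. C7 bears two methyl groups, C4 is a methylene end, and C6 bears an amino group.

How did the reasoning go from there? The forecaster reasoned that a product with separated charges would be costly without a surrounding medium. It expected such a product to lie above the reactants, and it concluded that the transition state should be late. The forecaster pictured N5 as the nucleophilic end, reaching for the methylene carbon C4. It reasoned, mistakenly, that attack there would leave positive character on C7, where the two methyl groups should stabilise it; attack by a nucleophile would leave negative character on that carbon. For that reason the forecaster expected C4-N5 to be the shorter of the two new contacts at the saddle point. The forecaster thought N8 the weaker nucleophilic partner, and it thought that the two methyl groups on C7 would hamper its approach. The contact C7-N8 was therefore expected to be the longer one. The amino group on C6 was expected to help the positive character growing at N5, which should take something off the barrier. The forecaster argued that building separated charges would nevertheless cost activation energy, and its guessed barrier was set on that reasoning.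

What has to be known before any number can be weighed is where the numbers come from.

Bond orders (Wiberg, IAO basis) and IAO charges are ours, at B3LYP-D3(BJ)/def2-SVP on the geometries of the RGD1 data set. The saddle point and the energies are that set's own: electronic energies at B3LYP-D3/TZVP in the gas phase, each side as the set optimised it, each molecule on its own. The set assigned the saddle point to this reaction with a trained classifier, and it reports no path followed from it at a DFT level.

How long are the two new contacts at the saddle point? The five reacting atoms form a ring there, and the optimised structure has C4-N5 measuring 1.99 Å at the transition state. For this contact, the forecast of 1.92 Å for C4-N5 was 0.07 Å too short, which counts as a hit. The other closing contact appears as C7-N8 measuring 2.19 Å. The forecast of 2.32 Å for C7-N8 was 0.13 Å too long, which counts as a hit.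

A length alone does not say how much bonding there is, and the bond orders speak to that. The calculation finds C4-N5 with a bond order of 0.44 and C7-N8 with a bond order of 0.28. What of the bonds that only change their order? Within the alkene the saddle point shows C7-C4 with a bond order of 1.38, and in the nitrogen partner it shows N8-N3 with a bond order of 1.54 and C6-N5 with a bond order of 1.51. The last of these is drawn as a double bond in both reactant and product, and only its computed order changes.

How high does the saddle point stand? The energies give a barrier of 27.7 kcal/mol above the separate reactants. On the height of the climb, the blind forecast of 28.0 kcal/mol for the barrier was 0.3 kcal/mol too high, which counts as a hit.

Where does the product stand? The two sides differ by a reaction energy that comes to -9.2 kcal/mol. At this level the product lies below the separate reactants, so the forecast that it would lie above them does not hold. For the way back the same energies leave a reverse barrier of 36.9 kcal/mol above the product.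

The last question is how far the forming bonds have come, each against its own change between reactant and product. In shares of that change, C4-N5 has made 44% of its change in bond order at the transition state, and C7-N8 has made 31% of its change in bond order. On average the two forming bonds stand at 38% of their change in bond order. As to the look of the saddle point, the blind forecast that the transition state would be late does not hold: this is an early transition state. A second calculation, at the more reliable ωB97M-V/def2-TZVP//B3LYP-D3(BJ)/def2-SVP and with each molecule at its lowest located minimum, gives this step a forward barrier of 38.8 kcal/mol.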